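`C/[N:8]=[N+:5](\C)[N-:7]C(=O)C(F)(F)F.CC(=O)O[CH:2]=[CH2:9]`

N8-C2 and N7-C9 are the two bonds to be made here, and no bond is drawn as breaking outright: `C/[N:8]=[N+:5](\C)[N-:7]C(=O)C(F)(F)F.CC(=O)O[CH:2]=[CH2:9]>>CC(=O)O[C@@H:2]1[N:8](C)[N:5](C)[N:7](C(=O)C(F)(F)F)[CH2:9]1`.

The step drawn here, read from left to right, is a 1,3-dipolar cycloaddition of an azimine to an alkene.

The left-hand molecule is built on a chain of three nitrogens, N8, N5 and N7. N8 carries a methyl group and is double-bonded to N5. N5 carries the second methyl group and a formal positive charge. N7 carries a formal negative charge and a trifluoroacetyl group, attached through its carbonyl carbon. The partner is vinyl acetate. Its C2 and C9 are joined by a double bond; C2 bears one hydrogen and the acetoxy group, attached through oxygen, and C9 is a methylene end with two hydrogens.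

On the product side the two molecules have become one. It is a saturated ring of five atoms, three nitrogens and two carbons, and no ring atom carries a formal charge. N8-N5 drops to a single bond. C2-C9 drops to a single bond as well. N8 is now a neutral nitrogen with three single bonds, one of them to its methyl group. N7 also has three single bonds, one of them to the carbonyl carbon of the trifluoroacetyl group. C2 now bears N8 beside its acetoxy group and hydrogen, and it is drawn with one defined configuration. C9 is a ring methylene bonded to N7.

Only the level of the energy changes: the geometries are those of B3LYP-D3(BJ)/def2-SVP; a reaction energy is the difference between the separate, relaxed molecules of the two sides; electronic energies in the gas phase are used throughout. At B3LYP-D3(BJ)/def2-SVP this step's reaction energy is -48.1 kcal/mol; at ωB97M-V/def2-TZVP it is -48.9 kcal/mol: the reaction energy shifts by -0.8 kcal/mol. Among the 232 steps counted for this class, the median shift is -1.5 kcal/mol and eight of ten fall between -2.9 kcal/mol and -0.2 kcal/mol; this step, one of those counted, lies inside that span. As to a further step of the class, the reaction energy at ωB97M-V/def2-TZVP is estimated as the one at B3LYP-D3(BJ)/def2-SVP less 1.5 kcal/mol, give or take 1.4 kcal/mol, as far as that span reaches from the median; the margin tells how well the one level can stand in for the other in this class, not how accurate either is. Applied to this step, the rule turns -48.1 kcal/mol into -49.6 kcal/mol (less 1.5 kcal/mol); the value computed at ωB97M-V/def2-TZVP is -48.9 kcal/mol, 0.7 kcal/mol away, inside the margin.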